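`C[C:6](C)=[N+:7]=[N-:8].CC(C)[C:5]#[C:9]C`

Notes for later. The ring to keep in view holds C6, N7, N8, C9 and C5, the atoms in which the bonds change. The reaction as drawn: `C[C:6](C)=[N+:7]=[N-:8].CC(C)[C:5]#[C:9]C>>CC(C)[C:5]1=[C:9](C)[N:8]=[N:7][C:6]1(C)C`. The step drawn here, read from left to right, is a 1,3-dipolar cycloaddition of a diazo compound to an alkyne.

Reading the structures: `C[C:6](C)=[N+:7]=[N-:8]` carries two methyl groups on C6, and the chain C6, N7, N8 has a formal plus on N7 and a formal minus on N8. In `C[C:9]#[C:5]C(C)C` the triple bond joins C5, which holds the isopropyl group, to C9, which holds a methyl group. C6-C5 forms at one end of the chain and N8-C9 forms at the other, so a five-membered ring closes in `C[C:9]1=[C:5](C(C)C)[C:6](C)(C)[N:7]=[N:8]1`. C6-N7 drops to a single bond, and C5-C9 drops to a double bond. In the new ring C6 keeps both methyl groups. At the saddle point the reacting atoms form a ring of five atoms.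

What is open: how high is the saddle point, what does each other level give for it, and how far does each of those levels stand from the level of the geometry? And what reaction energy goes with each level?

The saddle point and the minima on both sides were optimised at B3LYP-D3(BJ)/def2-SVP, and every other level in these notes is a single point on those geometries. Energies are given in electronic energy at B3LYP-D3(BJ)/def2-SVP in the gas phase and a barrier is counted from the separated molecules, unless something else is named.

The climb to the saddle point comes out as a barrier of 12.7 kcal/mol in electronic energy above the separated molecules at B3LYP-D3(BJ)/def2-SVP in the gas phase. Keeping the same basis set, the calculation gives a barrier of 21.9 kcal/mol in electronic energy above the separated molecules at B3LYP/def2-SVP//B3LYP-D3(BJ)/def2-SVP in the gas phase. That basis set also comes with a barrier of 15.6 kcal/mol in electronic energy above the separated molecules at ωB97X-D/def2-SVP//B3LYP-D3(BJ)/def2-SVP in the gas phase. On to another basis set, where the computed climb is a barrier of 15.3 kcal/mol in electronic energy above the separated molecules at M06-2X/6-311+G(d,p)//B3LYP-D3(BJ)/def2-SVP in the gas phase. The final two levels share a basis set, and the first of the pair yields a barrier of 14.3 kcal/mol in electronic energy above the separated molecules at PBE0-D3(BJ)/def2-TZVP//B3LYP-D3(BJ)/def2-SVP in the gas phase. The second of the pair yields a barrier of 15.5 kcal/mol in electronic energy above the separated molecules at ωB97M-V/def2-TZVP//B3LYP-D3(BJ)/def2-SVP in the gas phase.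

Now the other end of the path, the ring itself. Forming `CC1=C(C(C)C)C(C)(C)N=N1` comes with a reaction energy of -54.1 kcal/mol in electronic energy between the separate, relaxed molecules of the two sides at B3LYP-D3(BJ)/def2-SVP in the gas phase. In the same order of levels, next comes a reaction energy of -43.6 kcal/mol in electronic energy between the separate, relaxed molecules of the two sides at B3LYP/def2-SVP//B3LYP-D3(BJ)/def2-SVP in the gas phase. Then comes a reaction energy of -60.9 kcal/mol in electronic energy between the separate, relaxed molecules of the two sides at ωB97X-D/def2-SVP//B3LYP-D3(BJ)/def2-SVP in the gas phase. The step's computed energy change is then a reaction energy of -56.2 kcal/mol in electronic energy between the separate, relaxed molecules of the two sides at M06-2X/6-311+G(d,p)//B3LYP-D3(BJ)/def2-SVP in the gas phase. The final pair starts with a reaction energy of -59.0 kcal/mol in electronic energy between the separate, relaxed molecules of the two sides at PBE0-D3(BJ)/def2-TZVP//B3LYP-D3(BJ)/def2-SVP in the gas phase. It closes with a reaction energy of -58.4 kcal/mol in electronic energy between the separate, relaxed molecules of the two sides at ωB97M-V/def2-TZVP//B3LYP-D3(BJ)/def2-SVP in the gas phase.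

Back to the saddle point, for the distance of each level from the geometry's own, in the order used above. Within the same basis set, going from B3LYP-D3(BJ)/def2-SVP to B3LYP/def2-SVP//B3LYP-D3(BJ)/def2-SVP, in electronic energy in the gas phase, raises the barrier, counted from the separated molecules, by 9.2 kcal/mol. Still on that basis set, going from B3LYP-D3(BJ)/def2-SVP to ωB97X-D/def2-SVP//B3LYP-D3(BJ)/def2-SVP, in electronic energy in the gas phase, raises the barrier, counted from the separated molecules, by 2.9 kcal/mol. With the next basis set, going from B3LYP-D3(BJ)/def2-SVP to M06-2X/6-311+G(d,p)//B3LYP-D3(BJ)/def2-SVP, in electronic energy in the gas phase, raises the barrier, counted from the separated molecules, by 2.6 kcal/mol. For the final pair, going from B3LYP-D3(BJ)/def2-SVP to PBE0-D3(BJ)/def2-TZVP//B3LYP-D3(BJ)/def2-SVP, in electronic energy in the gas phase, raises the barrier, counted from the separated molecules, by 1.6 kcal/mol. And going from B3LYP-D3(BJ)/def2-SVP to ωB97M-V/def2-TZVP//B3LYP-D3(BJ)/def2-SVP, in electronic energy in the gas phase, raises the barrier, counted from the separated molecules, by 2.8 kcal/mol.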